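Bonds to make and break, starting from the reaction as drawn: `Fc1cc(F)cc([C:7]([CH:2]=[C:1]=[O:3])=[O:4])c1.C[C:9]#[CH:10]>>C[c:9]1[c:1](=[O:3])[cH:2][c:7](-c2cc(F)cc(F)c2)[o:4][cH:10]1`. The step drawn here, read from left to right, is a [4+2] cycloaddition of an alpha-oxoketene with an alkyne to a 4H-pyran-4-one. Two bonds have to be made, O4-C10 and C1-C9. The new bond at C1 joins carbon to carbon, and the new bond at O4 joins oxygen to carbon. Nothing is drawn as breaking outright; what gives way is multiple-bond order. O4-C7 drops to a single bond, C2-C1 drops to a single bond, and C10-C9 goes from triple to double. C7-C2 rises to a double bond, and it is the one bond on the list that gains order.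

The ketene partner is `[O:3]=[C:1]=[CH:2][C:7](=[O:4])c1cc(F)cc(F)c1`. Its reacting stretch runs O4, C7, C2, C1, with O4 doubly bonded to C7, C7 singly bonded to C2, and C2 doubly bonded to C1. O3 is drawn doubly bonded to C1 on both sides of the arrow. C7 also carries the aryl ring, a phenyl group with a fluorine at each of its two meta positions, and C2 carries one hydrogen. C1 has nothing on it beyond C2 and O3. The alkyne is `[CH:10]#[C:9]C`, which is propyne: C9 bears the methyl group and C10 bears the terminal hydrogen. O4 therefore goes to the hydrogen-bearing end of the alkyne, and C1 goes to the methyl-bearing end. The hydrogens on C2 and C10 stay where they are.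

What is new in `C[c:9]1[cH:10][o:4][c:7](-c2cc(F)cc(F)c2)[cH:2][c:1]1=[O:3]` is a six-membered ring, with O4 as its ring oxygen, C1 as its carbonyl carbon holding O3, the methyl group on C9 and the aryl ring on C7.

On geometries from B3LYP-D3(BJ)/def2-SVP throughout: electronic energies in the gas phase, with barriers from the separated molecules. This step's barrier is 16.1 kcal/mol at B3LYP-D3(BJ)/def2-SVP and 19.8 kcal/mol at B3LYP-D3(BJ)/def2-TZVP: it moves by +3.7 kcal/mol. That move has a median of +3.4 kcal/mol in its class (47 steps computed alike) and runs from +2.9 kcal/mol to +4.1 kcal/mol in eight of ten: this step lies inside that span. The barrier at B3LYP-D3(BJ)/def2-SVP with the class's median added came within 0.7 kcal/mol of the barrier at B3LYP-D3(BJ)/def2-TZVP in eight of ten or more of these steps: allow for as much on a next step of the class. This step's own sum, 19.5 kcal/mol, misses its barrier at B3LYP-D3(BJ)/def2-TZVP by 0.3 kcal/mol: within the allowance.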